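`C/[N+:6]([CH2-:7])=[CH:8]\C#N.CC(C)(C)[CH:2]=[CH2:5]>>CC(C)(C)[C@@H:2]1[CH2:7][N:6](C)[C@H:8](C#N)[CH2:5]1`

`C/[N+:6]([CH2-:7])=[CH:8]\C#N.N#CC[CH:2]=[CH2:5]>>C[N:6]1[CH2:7][C@@H:2](CC#N)[CH2:5][C@H:8]1C#N`

The two reactions shown share their class: either one, taken from left to right as drawn, is a 1,3-dipolar cycloaddition of an azomethine ylide to an alkene.

Both members share one left-hand molecule: an azomethine ylide in which N6 bears a methyl group and a formal positive charge, C7 is a methylene end with a formal negative charge, and N6 is double-bonded to C8, which bears a cyano group. Its partner on the left-hand side is in each case a terminal alkene, with C5 as the methylene end and C2 as the substituted carbon. On the right-hand side of each reaction stands one uncharged molecule with a five-membered ring. That ring runs through N6, C7, C2, C5 and C8. The new bonds are C8-C5 and C7-C2. C5-C2 drops to a single bond, the double bond at N6 is gone, and so are the formal charges. The one group changed sits on C2: a tert-butyl group in the tert-butyl member, a cyanomethyl group in the cyanomethyl member. On the left-hand side it stands on an alkene carbon; on the right-hand side C2 is a ring carbon bonded to C5 and C7. The tert-butyl group joins C2 through a carbon bearing three methyl groups, the cyanomethyl group through a methylene carbon bearing a cyano group.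

Two reaction energies within 1.0 kcal/mol of each other are too close to call; otherwise the more negative one is named as the lower; right-hand side less left-hand side, taken between the separate, relaxed molecules of the two sides: that is either member's reaction energy; neither the level nor the medium changes: each number is a reaction energy at B3LYP-D3(BJ)/def2-SVP in the gas phase; the structures of reactants and products were optimised once, at B3LYP-D3(BJ)/def2-SVP, and their harmonic frequencies come from that level too; free energy is meant at 298.15 K, with each molecule as an ideal gas at 1 atm; a product that is one molecule has less free motion than the two reactants had, and only the free energy counts that loss of entropy. Taken in electronic energy, the reaction energy is -57.8 kcal/mol in the tert-butyl member's case and -58.7 kcal/mol in the cyanomethyl member's, 0.9 kcal/mol from each other: no lower member is named. For the reaction energy in free energy the calculation returns -38.4 kcal/mol for the tert-butyl member and -39.9 kcal/mol for the cyanomethyl member, so that the cyanomethyl member lies 1.5 kcal/mol lower. The difference, the cyanomethyl member's reaction energy less the tert-butyl member's, is itself a reaction energy: that of a formal exchange, the cyanomethyl member's reaction run forwards and the tert-butyl member's run backwards. From electronic energy to free energy, +19.4 kcal/mol is the shift of the tert-butyl member's reaction energy and +18.8 kcal/mol that of the cyanomethyl member's; the difference reads -0.9 kcal/mol in electronic energy and -1.5 kcal/mol in free energy and so changes by 0.6 kcal/mol. For 381 counted pairs from 354 reactions of the class, one reaction energy shifts by 18.6 kcal/mol and a pair's difference by 0.5 kcal/mol (median sizes); in eight pairs out of ten the difference changes by 1.0 kcal/mol at most; for the 298 pairs that can be ranked in electronic energy, the ranking in free energy is the same in 278, reversed in none and too close to call in 20; this pair is one of the pairs counted for the class. Looking ahead to the next pair of this class, the difference in electronic energy serves as the estimate in free energy, to within 1.0 kcal/mol eight times out of ten; of the 298 ranked pairs the ranking survives in 278; single reaction energies are shifted at least twice as much, 18.6 kcal/mol against 0.5 kcal/mol in the median; the accuracy of the harmonic treatment is not what these counts test. For this pair the rule is off by 0.6 kcal/mol, a miss within the 1.0 kcal/mol that covers eight pairs in ten; no ranking can be given in electronic energy; in free energy the cyanomethyl member is the lower.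

How often such an estimate holds was counted on some computed cases of the class; for further cases it may hold less often.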